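Bonds to make and break, read off `CCC[C:5]1=[C:9](C(C)(C)C)[O:1][C:10](=[O:3])[C:4]1=[O:7]>>CCC[C:5]([C:9](C(C)(C)C)=[O:1])=[C:4]=[O:7].[C-:10]#[O+:3]`: none to make, two to break, O1-C10 and C10-C4.

The step drawn here, read from left to right, is a loss of carbon monoxide from a furan-2,3-dione to an alpha-oxoketene.

Note to self: go round the ring atom by atom and keep the labels straight. The reactant is `CCC[C:5]1=[C:9](C(C)(C)C)[O:1][C:10](=[O:3])[C:4]1=[O:7]`, and its ring has five atoms: O1, C10, C4, C5 and C9, with C9 closing back onto O1. C10 sits between the ring oxygen O1 and C4, and it carries O3 as a carbonyl oxygen. C4 sits between C10 and C5, and it carries O7 as a ketone oxygen. C5 and C9 share the one carbon-carbon double bond of the ring. C5 bears a propyl chain. C9 bears a tert-butyl group and is the ring carbon bonded to O1. None of the five ring atoms carries a hydrogen.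

Now the bookkeeping. Both breaking bonds end at C10. Cut O1-C10 and C10-C4, and C10 goes off with O3 alone as carbon monoxide, `[C-:10]#[O+:3]`. C10-O3 is drawn double in the ring and triple in that product. The other product is the open chain `CCC[C:5]([C:9](C(C)(C)C)=[O:1])=[C:4]=[O:7]`, the alpha-oxoketene. O1 is now a terminal oxygen on C9, and O1-C9 rises to a double bond, which makes C9 a ketone carbon with the tert-butyl group on it. C5-C9 drops to a single bond. C4-C5 rises to a double bond, which gives the ketene unit C5, C4, O7 in a row. C4-O7 is drawn double on both sides of the arrow. The propyl chain stays on C5, and C5 now holds three things: that chain, the acyl carbon C9 and the ketene carbon C4.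

One molecule goes in and two come out, and the five-membered ring is gone from both products. The question to carry forward: at the saddle point, how far have O1-C10 and C10-C4 come, and where does that put this step among its class? The calculation followed the path from the saddle point down to both ends.

A bond's progress is the share made of its change in Wiberg bond order from end to end of the path; the energies, electronic, in the gas phase, at B3LYP-D3(BJ)/def2-SVP, count from the minimum at the reactant end of the path. 34.6 kcal/mol is the barrier, +23.3 kcal/mol the reaction energy. The saddle point has O1-C10 at 2.13 Å (bond order 0.21) and C10-C4 at 2.19 Å (bond order 0.28). The 158 steps of its class, computed alike, have a median of 69% for how far the two breaking bonds have come at the saddle point, and eight of ten lie between 65% and 74%; here it is 74% on the mean: this step lies at the upper edge of that span, within a point of its end. Cut in two at their median reaction energy, +18.8 kcal/mol, these steps part so: the less uphill half has its saddle points at a median of 67%, the other half at 72%: in this class the bonds have come less far at the saddle points of the less uphill steps; this step is of the more uphill half. Three classes computed alike, in the order of their median reaction energies, each with that median and with the median of how far the bonds have come at its saddle points: 205 steps of the kind a 1,3-dipolar cycloaddition of a nitrile sulfide to an alkyne: -75.4 kcal/mol, 18%; 165 steps of the kind a hetero-Diels-Alder reaction of a heterodiene with an alkene: -29.0 kcal/mol, 35%; this step's own class, 158 steps: +18.8 kcal/mol, 69%. Of every 100 steps of this step's class 78 have the bond in O1-C10's place further along at the saddle point, 0 the one in C10-C4's place, and in 22 the two are level or no call can be made; for this step no call can be made. Within 5 points of the median of this step's class: there lie eight of ten or more of its steps, and so much a next step of the class has to allow for; less far the less uphill that next step is.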